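`CC(=O)[N-:3]/[N+:6](C)=[N:7]/C.C[C:5]([N+](=O)[O-])=[CH2:1]`

How far along its path does the saddle point of this step lie, and where does it stand among the steps of its class?

The ring of atoms in which the bonds change is the ring of five reacting atoms at the saddle point, N3, N6, N7, C1 and C5, in the reaction `CC(=O)[N-:3]/[N+:6](C)=[N:7]/C.C[C:5]([N+](=O)[O-])=[CH2:1]>>CC(=O)[N:3]1[N:6](C)[N:7](C)[CH2:1][C@@:5]1(C)[N+](=O)[O-]`. The step drawn here, read from left to right, is a 1,3-dipolar cycloaddition of an azimine to an alkene.

The azimine is `CC(=O)[N-:3]/[N+:6](C)=[N:7]/C`, a chain of three nitrogens. As drawn, N3 at one end of the chain bears the formal negative charge and an acetyl group, bonded to N3 through its carbonyl carbon. N6 in the middle bears the formal positive charge and a methyl group. N7 at the other end bears a methyl group. N6 and N7 are joined by a double bond, and N3 and N6 by a single bond.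

The alkene is `C[C:5]([N+](=O)[O-])=[CH2:1]`. Its C1 is a methylene end that carries two hydrogens and nothing else. Its C5 bears a methyl group and a nitro group, and the nitrogen of the nitro group is bonded directly to C5. Both substituents of the alkene stand on this one carbon.

Two bonds form in the step, and each joins one end of the azimine to one carbon of the alkene. N7-C1 is the new bond between the nitrogen with the methyl group and the methylene end. N3-C5 is the new bond between the nitrogen with the acetyl group and the carbon with the methyl and nitro groups. No bond breaks in the drawing. N7-N6 drops to a single bond, and C1-C5 drops to a single bond.

The product is `CC(=O)[N:3]1[N:6](C)[N:7](C)[CH2:1][C@@:5]1(C)[N+](=O)[O-]`, a saturated ring of three nitrogens in a row closed by two carbons. The formal charges on N3 and N6 are gone from it, and the only formal charges left stand in the nitro group. N3 keeps its acetyl group, and N6 and N7 keep their methyl groups. C1 is a methylene group of the ring. C5 now carries four different groups: N3, C1, the methyl group and the nitro group, and it is drawn with a defined configuration.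

The saddle point of this path is the exo one, with the nitro group as the reference group. The question now is how far N7-C1 and N3-C5 have come there.

Counted from the complex of the two partners, the energies are electronic, at B3LYP-D3(BJ)/def2-SVP in the gas phase; how far a bond has come is measured by the share made of its change in Wiberg bond order from end to end of the path. The step has a barrier of 16.0 kcal/mol and a reaction energy of -23.5 kcal/mol. At the saddle point N7-C1 measures 1.88 Å (bond order 0.52) and N3-C5 measures 2.38 Å (bond order 0.21). There the two forming bonds have come 36% of their way on the mean; in its class, 227 steps computed alike, the median is 38% and eight of ten lie between 33% and 41%: this step lies inside that span. Of these steps the half with a reaction energy of -29.2 kcal/mol or under has its saddle points at a median of 37%, the other half at 39%: in this class the bonds have come less far at the saddle points of the more downhill steps; this step is of the less downhill half. Beside two other classes computed alike, from the most downhill on, each with its median reaction energy and the median of how far the bonds have come at its saddle points: an oxidation of a sulfoxide to a sulfone by a peracid, 47 steps: -64.1 kcal/mol, 24%; this step's class, 227 steps: -29.2 kcal/mol, 38%; a loss of carbon dioxide from a 1,3,4-oxathiazol-2-one to a nitrile sulfide, 237 steps: +8.3 kcal/mol, 62%. Within 5 points of the median of this step's class: there lie eight of ten or more of its steps, and so much a next step of the class has to allow for; less far the more downhill that next step is.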